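How firm is the barrier of this step when the calculation behind it is changed, and what do I allow for on a next step of its kind?

Let us begin with the groups drawn on the reacting atoms, in the reaction `COc1ccc([C:3]2=[CH:2][CH2:1][O:5][S@@:9](=O)[CH2:7]2)cc1>>COc1ccc([C:3]([CH:2]=[CH2:1])=[CH2:7])cc1.O=[S:9]=[O:5]`. The step drawn here, read from left to right, is a retro-hetero-Diels-Alder loss of sulfur dioxide from a sultine to a diene.

The reactant holds a six-membered ring of four carbons, one oxygen and one sulfur. C3 carries a para-methoxyphenyl group and no hydrogen, and it is joined by a double bond to C2, which carries one hydrogen. C1 and C7 are both methylene carbons, and each links the carbon part of the ring to a heteroatom: C1 is bonded to O5, and C7 to S9. O5 and S9 are joined to each other by a single bond, and S9 also bears a second oxygen, doubly bonded and outside the ring. S9 is a stereocentre, drawn with a defined configuration. The methoxy group stands para to C3 on the aryl ring, and none of its bonds changes.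

Two bonds break in this step: C7-S9 and C1-O5. The ring opens at both of them, and the four ring carbons leave as one chain. Within that chain, C3-C2 drops to a single bond, and C2-C1 and C7-C3 each rise to a double bond. O5-S9 also rises to a double bond. The new carbon skeleton is an open diene, `[CH2:1]=[CH:2][C:3](=[CH2:7])c1ccc(OC)cc1`, with methylene ends at C1 and C7 and the aryl group on C3. The second product, `O=[S:9]=[O:5]`, is sulfur dioxide, with S9 doubly bonded to both of its oxygens.

The geometries come from B3LYP-D3(BJ)/def2-SVP; the barriers, electronic energies in the gas phase, count from the reactant at its lowest located minimum. This step's numbers are for its exo transition state, which lies above the endo one. At M06-2X/def2-TZVP this step's barrier is 25.3 kcal/mol, at ωB97M-V/def2-TZVP 24.5 kcal/mol: a move by -0.8 kcal/mol. In its class, 78 steps computed alike, the same change comes to -0.1 kcal/mol in the median and to between -0.9 kcal/mol and +0.5 kcal/mol in eight of ten: this step lies inside that span. Between M06-2X/def2-TZVP and ωB97M-V/def2-TZVP the class's median move is small, -0.1 kcal/mol: on a next step of this class computed alike it is the allowance that counts: 0.8 kcal/mol around the barrier at M06-2X/def2-TZVP with the median added, as in eight of ten or more of these steps. Held against this step: the sum, 25.2 kcal/mol, lies 0.7 kcal/mol from the barrier at ωB97M-V/def2-TZVP, 24.5 kcal/mol: inside the allowance.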